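What barrier does this step have, and how far apart are the reacting atoms at its transition state?

Let us begin with the drawn structures: `C1CN(CC(=O)[C@](c2ccccc2)(O)C2CCCCC2)CCN1C[CH:4]=[CH2:6].c1c(F)ccc([C:7]#[N+:8][O-:1])c1>>c1c(cccc1)[C@@](O)(C1CCCCC1)C(CN1CCN(C[C@H:4]2[O:1][N:8]=[C:7](c3ccc(F)cc3)[CH2:6]2)CC1)=O`. On the left stand two reactants. The substrate has a piperazine ring, and one ring nitrogen carries an allyl group whose double bond joins C4 to the terminal C6. The other ring nitrogen carries a side chain with a ketone and a carbon bearing hydroxyl, phenyl and cyclohexyl groups. The fluorophenyl nitrile oxide has the chain C7, N8, O1, with C7 attached to the fluorophenyl ring. On the right, C6-C7 and C4-O1 are new bonds, C6-C4 falls to a single bond, and C7-N8 falls from a triple to a double bond. The product holds a new ring of five atoms.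

The drawing shows a cycloaddition of a nitrile oxide to a terminal alkene.

The forecaster was given the structures, the bonds that change, the method and the questions, and no number. The forecaster reasoned that C6 would carry the larger share of the frontier orbital density of the alkene. It expected the forming C6-C7 bond to be the shorter of the two at the transition state. It thought O1 would interact more weakly with the substituted C4, and that C4-O1 would remain the longer bond.

For the barrier, the forecaster judged the alkene to be unactivated. It thought the para-fluorine would hardly change the dipole. The forecaster reasoned that the large flexible substrate would bind the nitrile oxide well. It argued that some of this binding would be lost at the transition state. It concluded that this loss would raise the barrier.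

Now let us take the calculation.

Behind both energies and geometries stands a neural network potential named OrbMol v2. The potential was trained to match ωB97M-V/def2-TZVPD. A small network taught on like steps at the potential's target DFT level corrected both geometries and energies.

Gas-phase electronic energy is meant, measured from the partners' complex.

For this step, the calculation gives a barrier that comes to 16.3 kcal/mol. A single arrangement and conformer of the partners was followed, and a lower one may exist.

The blind guess of 15.0 kcal/mol for the barrier lies 1.3 kcal/mol under the calculated value.

The step as a whole comes with a reaction energy of -45.8 kcal/mol between the minima at either end.

For what follows on bonding, Wiberg bond orders and charges stem from GFN2-xTB.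

The substrate has given up electron density at the transition state, and the fluorophenyl nitrile oxide has taken up electron density at the saddle point.

The bonds present in the reactants carry a C6-C4 bond order of 1.69 at the saddle, a C7-N8 bond order of 2.05 and an N8-O1 bond order of 1.38. The two new bonds carry a C6-C7 bond order of 0.26 and a C4-O1 bond order of 0.17.

For scale, the finished ring has C6-C7 of length 1.50 Å in the path's last minimum and C4-O1 at 1.45 Å at the path's end.

The optimised structure of the saddle point has C6-C7 measuring 2.17 Å at the saddle.

The guess of 2.22 Å for C6-C7 is 0.05 Å longer than the calculated value.

The carbon-oxygen bond comes out with C4-O1 at 2.32 Å in the transition structure.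

The forecast of 2.40 Å for C4-O1 is 0.08 Å longer than the calculated value.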